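The groups at the reacting atoms can be read directly from `N[C:9](O)([OH:2])[C@H:8]1C[O:3]1>>N[C@@:9]1(O)[O:3]C[C@@H:8]1[OH:2]`: C9 is a saturated carbon bearing an amino group, an unlabelled hydroxyl group and the hydroxyl oxygen O2, and its remaining bond runs to C8, a carbon of the neighbouring epoxide ring. This step is classed by the bonds that change in it: two carbon-oxygen bonds form and two carbon-oxygen bonds break; the other members are steps that start from one molecule, taken from two public data sets and computed anew, that share this pattern. The class takes in which changing bonds share an atom and leaves out all else in a structure; in size the members go up to 9 non-hydrogen atoms. The epoxide ring of the reactant is made up of C8, O3 and a methylene carbon, and C8 also bears one hydrogen. O2 stands on C9 and O3 on C8. On the side of O3, C8-O3 breaks, which opens the three-membered ring, and C9-O3 forms. On the side of O2, C9-O2 breaks and C8-O2 forms, which places the hydroxyl group on C8. At the saddle point, the reacting atoms C9, O2, C8 and O3 form a ring of four atoms. The product `N[C@@:9]1(O)[O:3]C[C@@H:8]1[OH:2]` is an oxetane, a four-membered cyclic ether whose new ring runs through O3, C9, C8 and the methylene carbon; C9 now bears O3 with the amino and unlabelled hydroxyl groups, and C8 bears the hydroxyl oxygen O2 and its hydrogen. On geometries from B3LYP-D3(BJ)/def2-SVP throughout: electronic energies in the gas phase, with barriers from the minimum at the reactant end of the path. 61.6 kcal/mol at B3LYP-D3(BJ)/def2-SVP, 65.6 kcal/mol at ωB97M-V/def2-TZVP: this step's barrier moves by +4.0 kcal/mol between the two. For that change the class's median is +3.4 kcal/mol over 127 steps computed alike; eight of ten lie between +0.9 kcal/mol and +5.3 kcal/mol; this step lies inside that span. With the median of the class added, the barrier at B3LYP-D3(BJ)/def2-SVP met the one at ωB97M-V/def2-TZVP within 2.5 kcal/mol in eight of ten or more of the counted steps; the same sum and allowance serve for a next step computed alike. This step's own two misses: 4.0 kcal/mol with nothing added, 0.6 kcal/mol with the median added (65.0 kcal/mol against 65.6 kcal/mol); the second is within the allowance. This step is itself among the 127 steps counted.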